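`O=C/[CH:1]=[CH:8]/c1ccco1.C[C:7](=[O:2])[O:5][OH:10]`

Look at the two alkene carbons, C1 and C8. What sits on them? C1 bears an aldehyde group and one hydrogen, and C8 bears a furan ring and one hydrogen. Here is the step as drawn: `O=C/[CH:1]=[CH:8]/c1ccco1.C[C:7](=[O:2])[O:5][OH:10]>>O=C[C@H:1]1[C@H:8](c2ccco2)[O:10]1.C[C:7]([OH:2])=[O:5]`. The step drawn here, read from left to right, is an epoxidation of an alkene by a peracid (the Prilezhaev reaction). What do you have on the left? You have the unsaturated aldehyde `O=C/[CH:1]=[CH:8]/c1ccco1` and peracetic acid `C[C:7](=[O:2])[O:5][OH:10]`. In the peracid, C7 carries a methyl group, a double bond to O2 and a single bond to O5; O5 is joined to O10, and O10 carries H10. What stands on the right? You find the epoxide `O=C[C@@H:1]1[O:10][C@H:8]1c1ccco1` and acetic acid `C[C:7](=[O:5])[OH:2]`. Which bonds are new in the epoxide? C1-O10 and C8-O10 form, closing a ring of C1, C8 and O10, and C1-C8 drops to a single bond. Which bonds are gone from the peracid? O10-O5 breaks and O10-H10 breaks, and O10 passes from O5 to the alkene carbons. Where does H10 go? H10 passes to O2, where H10-O2 forms. C7-O2 drops to a single bond, and O5-C7 rises to a double bond. The energies are electronic, in the gas phase; reaction energies are differences between the separate, relaxed molecules of the two sides; both levels are run on one set of geometries, from B3LYP-D3(BJ)/def2-SVP. This step's reaction energy reads -44.7 kcal/mol at M06-2X/def2-TZVP and -42.3 kcal/mol at ωB97M-V/def2-TZVP: the reaction energy shifts by +2.4 kcal/mol. In this class, with 503 steps counted, the median shift is +3.1 kcal/mol, with eight of ten between +2.5 kcal/mol and +3.8 kcal/mol; among those counted, this step lies under that span. For a further step in this class, the estimate of the reaction energy at ωB97M-V/def2-TZVP is the value at M06-2X/def2-TZVP plus 3.1 kcal/mol, usually to within 0.7 kcal/mol, that span's farthest reach from its median; what the margin covers is the shift's spread among the counted steps, not the error of either level. Applied to this step, the rule turns -44.7 kcal/mol into -41.6 kcal/mol (plus 3.1 kcal/mol); the calculation at ωB97M-V/def2-TZVP has -42.3 kcal/mol; the difference, 0.7 kcal/mol, is inside the margin; since the margin is the span's longer side, a step beyond the end nearer the median can still lie inside it.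

How often such an estimate holds was counted on some computed cases of the class; for further cases it may hold less often.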